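The forecaster thought of sulfur dioxide leaving as a very stable small molecule on seeing `O=[S:9]1(=O)[CH2:6][CH:1]=[CH:3][CH:10]=[C:8](c2ccc(Br)cc2)[CH2:7]1>>O=[S:9]=O.Brc1ccc([C:8](/[CH:10]=[CH:3]\[CH:1]=[CH2:6])=[CH2:7])cc1`. The step drawn here, read from left to right, is a cheletropic loss of sulfur dioxide from a 2,7-dihydrothiepine 1,1-dioxide to a hexa-1,3,5-triene whose middle double bond is cis along the chain.

The forecaster reasoned that the open conjugated triene would be a second gain for the step. It concluded that the climb should be an easy one.

Which of the two carbon-sulfur bonds would stretch further? The drawing puts the bromophenyl group on C8, next to C7, and the other methylene end, C6, next to the unsubstituted C1. The forecaster mistakenly reasoned that allylic character at C7 would extend through C8 into the bromophenyl ring, though C8 is the middle carbon of the allyl unit and the ring there is only cross-conjugated. It reasoned that C7-S9 should stretch further and that C6-S9 should lag.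

What would the transition state look like? The forecaster judged that both bonds should be substantially stretched while the geometry of the triene would stay unrelaxed. It concluded that the transition state would be central.

Now the calculation, starting with the saddle point itself. The structure that connects the two ends of the step has a single imaginary frequency of 241i cm-1, and the path runs in one stage.

How far does C6-S9 stretch? The optimised structures have C6-S9 at 1.85 Å at the reactant end of the path and C6-S9 at 2.57 Å at the transition state. The forecast of 2.35 Å for C6-S9 was 0.22 Å too short.

And the bond on the aryl side? The same structures have C7-S9 at 1.84 Å at the reactant end of the path and C7-S9 at 2.20 Å at the transition state. For this bond, the forecast of 2.55 Å for C7-S9 was 0.35 Å too long. Set side by side, C7-S9 at the transition state, 2.20 Å, is shorter than C6-S9, 2.57 Å. In the motion across the saddle point, of the stretching of the two breaking bonds in the imaginary mode, C6-S9 makes up 40%.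

What do the atoms around the sulfur carry? Bond orders are Wiberg bond orders in the IAO basis and charges are IAO charges, at B3LYP-D3(BJ)/def2-SVP. The sulfur atom has 1.91 e on S9 at the reactant end of the path and 1.46 e on S9 at the transition state. At the methylene end next to C1 the calculation has -0.44 e on C6 at the reactant end of the path and -0.29 e on C6 at the transition state. At the methylene end next to C8 it has -0.44 e on C7 at the reactant end of the path and -0.36 e on C7 at the transition state.

What of the carbon chain? In the drawing, C6-C1, C3-C10 and C8-C7 rise to double bonds, while C1-C3 and C10-C8 drop to single bonds. The saddle point has a bond order of 1.62 for C6-C1, a bond order of 1.56 for C3-C10 and a bond order of 1.38 for C8-C7. The remaining two bonds of the chain show a bond order of 1.27 for C1-C3 and a bond order of 1.28 for C10-C8.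

How far have the two breaking bonds come? The same structure gives a bond order of 0.17 for C6-S9 and a bond order of 0.38 for C7-S9. In terms of progress, C6-S9 has covered 77% of the way to its product bond order, and C7-S9 has covered 53% of the way to its product bond order. Along the path C6-S9 changes before C7-S9. The two breaking bonds have made 65% of their change in bond order on average at the transition state. The blind forecast that the transition state would be central does not hold: this is a late transition state.

What remains is the energy of the step. Unless something else is named, an energy here is an electronic energy at ωB97M-V/def2-TZVP on geometries from B3LYP-D3(BJ)/def2-SVP in the gas phase, and a barrier is counted from the minimum at the reactant end of the path. Between the two ends, the calculation has a reaction energy in electronic energy between the minima at the two ends of the path at ωB97M-V/def2-TZVP//B3LYP-D3(BJ)/def2-SVP in the gas phase that comes to 21.3 kcal/mol. To leave the ring, the molecule has to pass a barrier in electronic energy above the minimum at the reactant end of the path at ωB97M-V/def2-TZVP//B3LYP-D3(BJ)/def2-SVP in the gas phase that comes to 38.1 kcal/mol. The blind forecast of 24.0 kcal/mol for the barrier in electronic energy above the minimum at the reactant end of the path at ωB97M-V/def2-TZVP//B3LYP-D3(BJ)/def2-SVP in the gas phase was 14.1 kcal/mol too low.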